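`O=[C:3]1[CH2:6][C:2](Cl)=[CH:1][C@H:4](c2ccccc2)[O:8]1>>O=[C:3]=[O:8].Cl[C:2](=[CH2:6])/[CH:1]=[CH:4]/c1ccccc1`

`CO[C:2]1=[CH:1][C@H:4](c2ccccc2)[O:8][C:3](=O)[CH2:6]1>>CO[C:2](/[CH:1]=[CH:4]/c1ccccc1)=[CH2:6].O=[C:3]=[O:8]`

Taken from left to right as drawn, each of the two reactions is a retro-hetero-Diels-Alder loss of carbon dioxide from a 3,6-dihydro-2-pyranone to a diene.

The two structures differ at a single position: the chloro member carries chlorine on C2, and the methoxy member carries a methoxy group, bonded through its oxygen, on that carbon. The left-hand side of each reaction is one molecule, a six-membered ring with one ring oxygen and a phenyl substituent. Its ring runs C3, C6, C2, C1, C4, O8; C3 is the carbonyl carbon, C2-C1 is the ring double bond, and C4 bears the phenyl group. The right-hand side of each reaction is two molecules: carbon dioxide, which holds C3 and O8, and an open-chain diene built on C6, C2, C1 and C4. In both members, C6-C3 breaks and C4-O8 breaks. C6-C2 rises to a double bond, C1-C4 rises to a double bond and O8-C3 rises to a double bond, while C2-C1 drops to a single bond. On the left-hand side, the changed group sits on C2, an end of C6-C2 and of C2-C1. That carbon is next to C6, an end of C6-C3, and two bonds from C4, an end of C4-O8. On the right-hand side, the group sits on the diene at C2, between the methylene end C6 and C1, and carbon dioxide holds no part of it.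

Right-hand side less left-hand side, taken between the separate, relaxed molecules of the two sides: that is either member's reaction energy; the reaction energies compared are electronic ones, for the gas phase; two reaction energies within 1.0 kcal/mol of each other are too close to call; otherwise the more negative one is named as the lower; the structures of reactants and products were optimised once, at B3LYP-D3(BJ)/def2-SVP, and both levels use them. Taken at B3LYP/def2-SVP, the reaction energy is -9.0 kcal/mol in the chloro member's case and -8.4 kcal/mol in the methoxy member's; the two differ by 0.6 kcal/mol: too close to call. At B3LYP-D3(BJ)/def2-SVP, -3.4 kcal/mol is computed as the reaction energy of the chloro member, -1.7 kcal/mol as that of the methoxy member; the chloro member's reaction energy is the lower of the two, by 1.7 kcal/mol. Run the methoxy member's reaction forwards and the chloro member's backwards, on paper: the energy of that exchange is the methoxy member's reaction energy less the chloro member's. On going from B3LYP/def2-SVP to B3LYP-D3(BJ)/def2-SVP the reaction energy of the chloro member shifts by +5.6 kcal/mol, the one of the methoxy member by +6.7 kcal/mol; the difference reads +0.6 kcal/mol at B3LYP/def2-SVP and +1.7 kcal/mol at B3LYP-D3(BJ)/def2-SVP and so changes by 1.1 kcal/mol. Within the class (388 counted pairs from 307 reactions), the median shift of a reaction energy is 4.5 kcal/mol in size, the median change of a difference 0.4 kcal/mol; eight in ten differences change by 0.9 kcal/mol or less; of 277 pairs with a lower member at B3LYP/def2-SVP, that member is still the lower at B3LYP-D3(BJ)/def2-SVP in 259, the other one in none, and the call is too close in 18; the pairs counted for the class include this pair. For one more pair from the class, no correction is applied: the difference at B3LYP/def2-SVP is taken over at B3LYP-D3(BJ)/def2-SVP, and eight times out of ten that misses by 0.9 kcal/mol or less; the lower member stays the lower in 259 of 277 pairs that can be ranked; single reaction energies are shifted at least twice as much, 4.5 kcal/mol against 0.4 kcal/mol in the median; the counts compare one setting with the other and give no verdict on either level. The rule, applied to this pair, misses by 1.1 kcal/mol, outside the 0.9 kcal/mol allowed; at B3LYP/def2-SVP no lower member can be named, while at B3LYP-D3(BJ)/def2-SVP the chloro member lies lower.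

How often such an estimate holds was counted on some computed cases of the class; for further cases it may hold less often.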